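How far does the barrier of this step move between the two calculations, and what do I allow for on a next step of its class?

Start from the drawing: `CC(C)(C)[CH2:1][S:6][S@@:3](C)=[O:8]>>C[S:3][OH:8].CC(C)(C)[CH:1]=[S:6]`. C1 carries the tert-butyl group, two hydrogens, one of them H1, and S6; S6 is bonded to S3, and S3 bears a methyl group and a doubly bonded O8. The step drawn here, read from left to right, is a syn elimination of a thiosulfinate over five centres, giving a thiocarbonyl compound and a sulfenic acid.

H1 passes from C1 to O8: the H1-C1 bond breaks and the H1-O8 bond forms. The S6-S3 bond breaks in the same step. C1-S6 rises to a double bond, and S3-O8 drops to a single bond. At the saddle point the reacting atoms form a ring of five atoms. In the products C1 bears one hydrogen and S3 bears a hydroxyl group.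

The geometries come from B3LYP-D3(BJ)/def2-SVP; the barriers, electronic energies in the gas phase, count from the reactant at its lowest located minimum. Between B3LYP/def2-SVP and B3LYP-D3(BJ)/def2-SVP this step's barrier moves by +0.3 kcal/mol: from 16.2 kcal/mol to 16.5 kcal/mol. In its class 96 steps are computed alike, median move +0.7 kcal/mol; eight of ten of those steps lie between +0.1 kcal/mol and +1.9 kcal/mol: this step lies inside that span. The class's median move, +0.7 kcal/mol, is smaller than the allowance, so it is the allowance that counts; for a next step of this class computed alike, add the class's median to its barrier at B3LYP/def2-SVP and allow 1.2 kcal/mol either way for the barrier at B3LYP-D3(BJ)/def2-SVP: eight of ten or more of the counted steps lay inside. With no median added, this step's two barriers, 16.2 kcal/mol and 16.5 kcal/mol, are 0.3 kcal/mol apart; after the median is added the sum, 16.9 kcal/mol, stands 0.4 kcal/mol away, within the allowance; on this step the median added makes the miss larger, not smaller. This step is itself among the 96 steps counted. The def2-SVP basis is too small for the bonds of oxidised sulfur. On the same geometries the more reliable ωB97M-V/def2-TZVP gives this step a barrier of 27.3 kcal/mol.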